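`c1ccc([C:9]2=[N:5][C@H:2](C3CC3)[CH2:3]2)cc1>>c1ccc([C:9](/[N:5]=[CH:2]\C2CC2)=[CH2:3])cc1`

`N#CC[C@@H:2]1[CH2:3][C:9](c2ccccc2)=[N:5]1>>N#CC/[CH:2]=[N:5]\[C:9](c1ccccc1)=[CH2:3]`

Read from left to right, both reactions drawn here are of one class: each is a four-electron ring opening of a 1-azetine.

The single change between the two structures is the group on C2: the cyclopropyl member carries a cyclopropyl group there, the cyanomethyl member a cyanomethyl group. The cyclopropyl group is a three-membered carbon ring joined through one of its carbons; the cyanomethyl group is a methylene carbon bearing a cyano group. Each reactant has a four-membered ring of three carbons and one nitrogen, with one double bond in the ring. The ring runs C9, N5, C2, C3 and back to C9, with the double bond between C9 and N5. C9 carries a phenyl ring, C3 is a methylene carbon, and C2 bears one hydrogen beside the varied group. In both reactions C3-C2 breaks, and no bond forms. N5-C2 rises to a double bond, C3-C9 rises to a double bond, and C9-N5 drops to a single bond. The varied group stands directly on C2, one end of the bond that breaks. Each product is an open chain: C3 is a terminal methylene carbon double-bonded to C9, C9 keeps the phenyl ring and is joined to N5, and N5 is double-bonded to C2, an imine carbon bearing one hydrogen and the varied group.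

Which barrier is the lower is said only for gaps over 1.0 kcal/mol; each structure is optimised at B3LYP-D3(BJ)/def2-SVP, and the harmonic frequencies are computed on it at the same level; the two barriers have one kind of zero: the reactant at its lowest located minimum; the level B3LYP-D3(BJ)/def2-SVP and the gas phase hold for every barrier here; the free energies are for 298.15 K, each molecule taken as an ideal gas at 1 atm.

The cyclopropyl member's barrier stands at 36.6 kcal/mol and the cyanomethyl member's at 39.6 kcal/mol in electronic energy, a gap of 3.0 kcal/mol with the cyclopropyl member as the lower.

In free energy the calculation gives 35.0 kcal/mol for the cyclopropyl member and 38.0 kcal/mol for the cyanomethyl member, a gap of 3.0 kcal/mol with the cyclopropyl member as the lower.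

From electronic energy to free energy the cyclopropyl member's barrier moves by -1.6 kcal/mol and the cyanomethyl member's by -1.6 kcal/mol; the gap, the cyanomethyl member's barrier less the cyclopropyl member's, stays at +3.0 kcal/mol: no move, to the tenth.

For the 399 pairs counted in this class, which 336 reactions make up, 1.6 kcal/mol is the median size of a barrier's move and 0.3 kcal/mol that of a gap's; eight of ten gaps move by 0.7 kcal/mol or less; the order that is called in electronic energy, in 266 pairs, stands in free energy in 251, is turned round in none and is too close to call in 15; this pair is among those counted.

Where a further pair of the class comes in, the gap in free energy is estimated as the gap in electronic energy, plus or minus 0.7 kcal/mol in eight cases of ten; a single barrier is another matter: its median move, 1.6 kcal/mol, is at least twice the gap's, 0.3 kcal/mol; these numbers are on the change of the kind of energy alone, not on how true the harmonic treatment is.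

This pair's own move of the gap, 0.0 kcal/mol, lies within the 0.7 kcal/mol of eight in ten; the order of the two holds, with the cyclopropyl member the lower in electronic energy as in free energy.

How often such an estimate holds was counted on some computed cases of the class; for further cases it may hold less often.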